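The bonds to be made and broken stand in the reaction as drawn, `CO[C:3]#[CH:6].C1CO[BH:5]O1>>CO/[CH:3]=[CH:6]/[B:5]1OCCO1`: C6-B5 and C3-H5 form, and B5-H5 breaks. As drawn, from left to right, this step is a hydroboration of an alkyne by a free monomeric borane, boron and hydrogen adding to one side over four centres. The alkyne `[CH:6]#[C:3]OC` is terminal: C3 carries a methoxy group through its oxygen, and C6 carries one hydrogen. The borane `[BH:5]1OCCO1` is a five-membered ring of B5, two oxygen atoms and two methylene carbons; each oxygen is bonded to B5, and H5 is the one atom on B5 outside the ring. C6-C3, a triple bond in the alkyne, is a double bond in the product `CO/[CH:3]=[CH:6]/[B:5]1OCCO1`, where C3 bears the methoxy group and the former H5, C6 bears its own hydrogen and the boron of the ring, and the methoxy group and the boron ring lie trans across the double bond. Both barriers are electronic energies in the gas phase, counted from the separated molecules, on geometries from B3LYP-D3(BJ)/def2-SVP. Between B3LYP-D3(BJ)/def2-SVP and B3LYP-D3(BJ)/def2-TZVP this step's barrier moves by +4.2 kcal/mol: from 24.0 kcal/mol to 28.2 kcal/mol. Of its class 67 steps are computed alike: for them that move has a median of +4.1 kcal/mol, and eight of ten lie between +3.5 kcal/mol and +5.6 kcal/mol: this step lies inside that span. The barrier at B3LYP-D3(BJ)/def2-SVP with the class's median added came within 1.5 kcal/mol of the barrier at B3LYP-D3(BJ)/def2-TZVP in eight of ten or more of these steps: allow for as much on a next step of the class. If nothing is added, this step's barrier at B3LYP-D3(BJ)/def2-SVP is 4.2 kcal/mol off the one at B3LYP-D3(BJ)/def2-TZVP; the class's median added gives a sum of 28.1 kcal/mol, 0.1 kcal/mol away: within the allowance. This step does not belong to the 67 steps counted.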